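The cyanomethyl member: `C[C-:9]([N+:10](CC#N)=[CH2:8])[CH:7]=[C:4](C)[CH3:3]>>C/[C:9]([N:10](CC#N)[CH3:8])=[CH:7]/[C:4](C)=[CH2:3]`. The 3-pyridyl member: `C[C-:9]([N+:10](c1cccnc1)=[CH2:8])[CH:7]=[C:4](C)[CH3:3]>>C/[C:9]([N:10](c1cccnc1)[CH3:8])=[CH:7]/[C:4](C)=[CH2:3]`.

Each of the two reactions drawn here, read from left to right, is a [1,6] shift of hydrogen from a methyl group, cis to the dipole on the far carbon of the vinyl group, to the methylene end of a vinyl azomethine ylide, giving an N-methyl-1-aminodiene.

Same in both: the whole reacting frame and its labels. The positive charge is drawn on N10, which is double-bonded to the methylene carbon C8 and single-bonded to C9, the carbon with the negative charge. C9 carries a methyl group and the vinyl carbon C7. C7 is double-bonded to C4, and C4 carries two methyl groups; one of them is C3, the carbon that holds H3. Also the same in both: H3-C8 forms and H3-C3 breaks, so H3 moves from C3 to C8. C3-C4 rises to a double bond, and so does C7-C9. C4-C7 drops to a single bond, and so does N10-C8.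

The one change is the third group on N10: a cyanomethyl group in one member, a 3-pyridyl ring in the other. It sits directly on N10, an atom of the reacting frame, and N10 is bonded to C8, the carbon that receives H3.

Products: neutral dienes, C9=C7 and C4=C3 joined through C4-C7, with N10 on C9 as a tertiary amine nitrogen. C8 is now a methyl group on N10, beside the varied group.

Two barriers that lie 1.0 kcal/mol or less apart count as too close to call; the level and the medium stay the same throughout: B3LYP-D3(BJ)/def2-SVP, in the gas phase; for either member a barrier is the height above the reactant at its lowest located minimum; no structure is optimised anew for the other kind of energy: geometries and harmonic frequencies are those of B3LYP-D3(BJ)/def2-SVP; 298.15 K and 1 atm, ideal gas, are the conditions of the free energies.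

In electronic energy one finds a barrier of 5.6 kcal/mol for the cyanomethyl member and of 5.1 kcal/mol for the 3-pyridyl member: 0.5 kcal/mol apart, and so too close to call.

In free energy the calculation gives 4.3 kcal/mol for the cyanomethyl member and 3.2 kcal/mol for the 3-pyridyl member, a gap of 1.1 kcal/mol with the 3-pyridyl member as the lower.

From electronic energy to free energy the cyanomethyl member's barrier moves by -1.3 kcal/mol and the 3-pyridyl member's by -1.9 kcal/mol; the gap, the 3-pyridyl member's barrier less the cyanomethyl member's, goes from -0.5 kcal/mol to -1.1 kcal/mol: a move of 0.6 kcal/mol.

Taking the counted pairs of the class together, 80 pairs of 81 reactions, the sizes of the moves have these medians: 0.6 kcal/mol for a barrier, 0.3 kcal/mol for a gap; for eight of ten gaps the move is 0.8 kcal/mol or less; of the 42 pairs with a called gap in electronic energy the order is the same in free energy for 30, the other way round for none and too close to call for 12; this pair is one of those counted.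

For a further pair of this class, the gap in electronic energy stands for the gap in free energy, give or take 0.8 kcal/mol in eight cases of ten; a single barrier is another matter: its median move, 0.6 kcal/mol, is at least twice the gap's, 0.3 kcal/mol; these numbers are on the change of the kind of energy alone, not on how true the harmonic treatment is.

This pair's gap moves by 0.6 kcal/mol, within the allowance of 0.8 kcal/mol; and an order that cannot be called in electronic energy is called in free energy: the lower barrier is the 3-pyridyl member's.

How often such an estimate holds was counted on some computed cases of the class; for further cases it may hold less often.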